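In `C[N+:3](=[CH2:5])[N-:8]C(=O)C(F)(F)F.CS(=O)(=O)[C:7](C)=[CH2:1]>>CS(=O)(=O)[C@:7]1(C)[N:8](C(=O)C(F)(F)F)[N:3](C)[CH2:5][CH2:1]1` the bonds to be made are C5-C1 and N8-C7, while C5-N3 drops to a single bond and C1-C7 drops to a single bond. As drawn, from left to right, this step is a 1,3-dipolar cycloaddition of an azomethine imine to an alkene. The dipole contributes three atoms to the new ring: C5, N3 and N8. C5 is a methylene carbon joined by a double bond to N3. N3 bears a methyl group and the formal positive charge, and a single bond links it to N8. N8 bears the formal negative charge and a trifluoroacetyl group, attached through its carbonyl carbon. The alkene contributes the other two ring atoms. C1 is a terminal methylene carbon with two hydrogens. C7, at the other end of the double bond, bears a methyl group and a methylsulfonyl group, attached through sulfur. The new bonds join the two methylene carbons to each other and the substituted alkene carbon to the negatively charged nitrogen. In the product a five-membered ring of C7, N8, N3, C5 and C1 holds two adjacent nitrogens, neither with a formal charge. C7 is now a quaternary stereocentre, bonded to N8 and C1 beside its methyl and methylsulfonyl groups, and C1 and C5 are ring methylene carbons. Barriers from the separated molecules, in electronic energy, in the gas phase, on geometries optimised at B3LYP-D3(BJ)/def2-SVP. The transition state computed for this step is the exo one; the endo one lies lower in energy. The barrier of this step: 4.4 kcal/mol at B3LYP-D3(BJ)/def2-SVP; 11.9 kcal/mol at B3LYP-D3(BJ)/def2-TZVP; the move, +7.5 kcal/mol. For that change the class's median is +4.2 kcal/mol over 97 steps computed alike; eight of ten lie between +3.5 kcal/mol and +5.0 kcal/mol; this step lies over the upper end of that span. The barrier at B3LYP-D3(BJ)/def2-SVP with the class's median added came within 0.8 kcal/mol of the barrier at B3LYP-D3(BJ)/def2-TZVP in eight of ten or more of these steps: allow for as much on a next step of the class. Taken as it is, this step's barrier at B3LYP-D3(BJ)/def2-SVP misses the one at B3LYP-D3(BJ)/def2-TZVP by 7.5 kcal/mol; with the median added it reads 8.6 kcal/mol and misses by 3.3 kcal/mol: outside the allowance. None of the 97 steps counted is this step.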